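`C[C:6]1([NH2:9])C[C:2]1=O.N=[C:5]=[CH2:7]`

Four bonds have to be dealt with as drawn. C7-H9 forms and C2-C5 forms, while N9-H9 breaks and C2-C6 breaks. The two molecules are `C[C:6]1([NH2:9])C[C:2]1=O` and `N=[C:5]=[CH2:7]`, and they end as one chain, `[H]/N=[C:5](\[C:2](=O)C/[C:6](C)=[N:9]/[H])[CH3:7]`.

Where do these atoms sit in the starting materials? C6 and C2 are neighbours in a three-membered carbon ring; C6 carries a methyl group and the amino nitrogen N9, and C2 is the carbonyl carbon. In the other molecule C5 is the central carbon, with the methylene carbon C7 on one side and a nitrogen on the other.

What follows for the remaining bonds? Once N9 has given up H9 and C6 has let go of C2, C6-N9 rises to a double bond. C7 takes up H9 and ends as a methyl carbon, and C7-C5 drops to a single bond.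

How are the reacting atoms arranged at the saddle point? H9, C7, C5, C2, C6 and N9 form a ring of six atoms there.

How high is the barrier for this exchange? One convention comes before any energy: what follows is electronic energy at B3LYP-D3(BJ)/def2-SVP in the gas phase wherever nothing else is named, with each barrier counted from the separated molecules. At the geometry's own level the computed result is a barrier of 47.0 kcal/mol in electronic energy above the separated molecules at B3LYP-D3(BJ)/def2-SVP in the gas phase.

What does the dispersion term contribute to that number? With the term left out, the single points give a barrier of 54.0 kcal/mol in electronic energy above the separated molecules at B3LYP/def2-SVP//B3LYP-D3(BJ)/def2-SVP in the gas phase. Stated as a difference, at B3LYP-D3(BJ)/def2-SVP, in electronic energy, the D3(BJ) dispersion term lowers the barrier, counted from the separated molecules, by 7.0 kcal/mol.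

What does the remaining level give on these optimised structures? The answer is a barrier of 56.9 kcal/mol in electronic energy above the separated molecules at ωB97M-V/def2-TZVP//B3LYP-D3(BJ)/def2-SVP in the gas phase. As for the shift, set against B3LYP-D3(BJ)/def2-SVP, ωB97M-V/def2-TZVP//B3LYP-D3(BJ)/def2-SVP raises the barrier, counted from the separated molecules, by 9.8 kcal/mol, both in electronic energy in the gas phase.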